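Start at the reactant end of the path, while every bond still stands as drawn on the left: `O=[C:1]=[CH:3]Cl.FC[CH:2]=[O:5]>>O=[C:1]1[C@@H:3](Cl)[C@@H:2](CF)[O:5]1`. As drawn, from left to right, this step is a [2+2] cycloaddition of a ketene with a carbonyl compound to a beta-lactone.

The left side consists of two molecules. The ketene `O=[C:1]=[CH:3]Cl` is chloroketene. C1 is its central carbon, doubly bonded to an unlabelled oxygen atom and doubly bonded to C3. C3 is its terminal carbon, and it carries one hydrogen atom and the chlorine atom. The aldehyde `FC[CH:2]=[O:5]` is fluoroacetaldehyde. C2 is its carbonyl carbon, doubly bonded to O5, and it carries one hydrogen atom and a fluoromethyl group. The labelled atoms of the step are thus C1 and C3 from the ketene, and C2 and O5 from the aldehyde.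

Two new bonds join these molecules. C3-C2 forms between the terminal carbon of the ketene and the carbonyl carbon of the aldehyde. C1-O5 forms between the central carbon of the ketene and the carbonyl oxygen of the aldehyde. Each molecule gives up one double bond in the same step: C3-C1 drops to a single bond, and C2-O5 drops to a single bond. The unlabelled oxygen atom stays doubly bonded to its carbon as drawn, and every atom on the left reappears on the right.

The product `O=[C:1]1[O:5][C@H:2](CF)[C@@H:3]1Cl` is a beta-lactone with a four-membered ring. Its ring runs from C1 to C3, from C3 to C2, from C2 to O5 and from O5 back to C1. C1 is the carbonyl carbon of the lactone, bonded to both C3 and O5. C3 stands next to that carbonyl carbon and keeps its chlorine atom and its hydrogen atom. C2 stands next to the ring oxygen O5 and keeps its fluoromethyl group and its hydrogen atom. The chlorine atom is thus bonded directly to a labelled atom, whereas the fluorine atom is bonded to the methylene carbon attached to C2. C3 and C2 are stereocentres in the product, and the drawn structure specifies the configuration at each.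

How far have C3-C2 and C1-O5 come at the saddle point, and where does that place this step among its like?

At B3LYP-D3(BJ)/def2-SVP in the gas phase: electronic energies, counted from the complex of the two partners; a bond's progress is the share made of its change in Wiberg bond order between the path's two ends. 21.0 kcal/mol is the barrier, -31.4 kcal/mol the reaction energy. The saddle point has C3-C2 at 2.25 Å (bond order 0.29) and C1-O5 at 1.88 Å (bond order 0.35). There the two forming bonds have come 31% of their way on the mean; in its class, 342 steps computed alike, the median is 34% and eight of ten lie between 29% and 41%: this step lies inside that span. Halved at the median of their reaction energies, -30.7 kcal/mol, these steps show a median of 32% at the saddle points of the more downhill half and of 36% in the other half: 4 points apart, the more downhill half the less far along, but step by step the tie is weak (a correlation of +0.33 between reaction energy and progress; under +0.50): in this class the two halves do not part clearly; this step is of the more downhill half. Beside two other classes computed alike, from the most downhill on, each with its median reaction energy and the median of how far the bonds have come at its saddle points: 205 steps of the kind a 1,3-dipolar cycloaddition of a nitrile sulfide to an alkyne: -75.4 kcal/mol, 18%; this step's own class, 342 steps: -30.7 kcal/mol, 34%; 45 steps of the kind a loss of dihydrogen from a cyclohexa-1,4-diene to an arene: -3.4 kcal/mol, 47%. Within 7 points of the median of this step's class: there lie eight of ten or more of its steps, and so much a next step of the class has to allow for.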